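Which bonds have to be made and broken in `C[Si](C)(C)CO[C:4]([N:8](C)[SiH3:6])=[O:9]>>C[Si](C)(C)CO/[C:4](=[N:8]\C)[O:9][SiH3:6]`, and what does the barrier of this step come to?

Si6-O9 forms and Si6-N8 breaks: these are the two bonds to make and to break, and Si6 is the atom that changes partners. The step drawn here, read from left to right, is a 1,3-shift of a silyl group from nitrogen to oxygen.

Take the reactant, `C[N:8]([SiH3:6])[C:4](=[O:9])OC[Si](C)(C)C`, piece by piece. It is a carbamate. Its carbonyl carbon, C4, has three neighbours: O9 through a double bond, N8 through a single bond, and a second oxygen through a single bond. That second oxygen has no label, and none of its bonds changes. It leads to a methylene carbon, and the methylene carbon is joined to a silicon with three methyl groups, a trimethylsilyl group. This whole chain stays as it is through the step.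

N8 carries three groups as drawn: C4, a methyl group and the silyl group with Si6. Si6 carries three hydrogens besides its bond to N8, and these hydrogens stay on it. O9 is bonded to C4 and to nothing else in the reactant. No atom in the drawing bears a formal charge. N8 and O9 are both bonded to C4, so the new bond at Si6 lies two bonds along the chain from the old one.

In the product, `C/[N:8]=[C:4](/[O:9][SiH3:6])OC[Si](C)(C)C`, N8-C4 rises to a double bond and C4-O9 drops to a single bond. Si6 is now bonded to O9, N8 now bears C4 and its methyl group, and C4 bears N8, O9 and the unchanged oxygen of the chain.

On geometries from B3LYP-D3(BJ)/def2-SVP throughout: electronic energies in the gas phase, with barriers from the reactant at its lowest located minimum. At M06-2X/def2-TZVP this step's barrier is 19.0 kcal/mol, at ωB97M-V/def2-TZVP 17.5 kcal/mol: a move by -1.5 kcal/mol. In its class, 77 steps computed alike, the same change comes to -1.3 kcal/mol in the median and to between -1.7 kcal/mol and -0.8 kcal/mol in eight of ten: this step lies inside that span. The barrier at M06-2X/def2-TZVP with the class's median added came within 0.5 kcal/mol of the barrier at ωB97M-V/def2-TZVP in eight of ten or more of these steps: allow for as much on a next step of the class. Held against this step: the sum, 17.7 kcal/mol, lies 0.2 kcal/mol from the barrier at ωB97M-V/def2-TZVP, 17.5 kcal/mol: inside the allowance.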